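`C[NH:4]/[C:2](N)=[CH:3]\[CH:6]=O`

Which bonds have to be made and broken among N4, C2, C3 and C6 in `C[NH:4]/[C:2](N)=[CH:3]\[CH:6]=O>>C[NH:4][CH:6]=O.N[C:2]#[CH:3]`? The bonds that change in this step: a carbon-nitrogen bond forms, a carbon-carbon bond breaks, a carbon-nitrogen bond breaks and a carbon-carbon double bond becomes a triple bond; the members of its class, steps that start from one molecule, drawn from a public data set and recomputed here, share this pattern. Of a structure only the changing bonds, and which of them have an atom in common, decide on membership; 10 non-hydrogen atoms is the largest member's size.

You have one open-chain molecule in front of you, and its backbone runs C2, C3, C6. What sits on C2? Two nitrogens: an amino group and N4, which carries a methyl group and a hydrogen. C2 is joined to C3 by a double bond, and C3 bears a hydrogen and the aldehyde carbon C6, which has a hydrogen of its own and a double bond to oxygen. Where does the drawing place N4 and C6? On the same side of the C2-C3 double bond. Now take the changes at N4 and C6: N4-C6 forms, while N4-C2 and C6-C3 break in the same step. At the saddle point N4, C2, C3 and C6 form a ring of four atoms. What comes out? Two molecules. One is a formamide with a methyl group on N4, and its C6 now bears N4 in place of C3. The other is an alkyne: C2 and C3 are joined by a triple bond, with the amino group on C2 and a hydrogen on C3.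

Electronic energies in the gas phase, barriers from the minimum at the reactant end of the path; both levels on geometries from B3LYP-D3(BJ)/def2-SVP. -2.6 kcal/mol: by so much this step's barrier moves from B3LYP-D3(BJ)/def2-SVP, 95.0 kcal/mol, to ωB97M-V/def2-TZVP, 92.4 kcal/mol. In its class, 56 steps computed alike, the same change comes to +0.5 kcal/mol in the median and to between -3.4 kcal/mol and +5.5 kcal/mol in eight of ten: this step lies inside that span. In the median the class hardly moves, by +0.5 kcal/mol: what matters is the allowance; take the barrier at B3LYP-D3(BJ)/def2-SVP of a next step computed alike and add the median of its class; the barrier at ωB97M-V/def2-TZVP should lie within 5.0 kcal/mol of that: the sum lay that near in eight of ten or more of the steps counted. Left as it stands, this step's 95.0 kcal/mol at B3LYP-D3(BJ)/def2-SVP lies 2.6 kcal/mol from its barrier at ωB97M-V/def2-TZVP; the sum with the median, 95.5 kcal/mol, is 3.1 kcal/mol off, within the allowance; here the barrier at B3LYP-D3(BJ)/def2-SVP taken as it is lies nearer than the sum. This step is one of the 56 steps counted.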